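`C[C:1]1=[CH:2][CH:8]=[CH:6]C1.c1coc([CH:7]=[O:5])n1>>C[C@@:1]12C[C@@H:6]([CH:8]=[CH:2]1)[C@@H:7](c1ncco1)[O:5]2`

`Cl[C:1]1=[CH:2][CH:8]=[CH:6]C1.c1coc([CH:7]=[O:5])n1>>Cl[C@@:1]12C[C@@H:6]([CH:8]=[CH:2]1)[C@@H:7](c1ncco1)[O:5]2`

Taken from left to right as drawn, each of the two reactions is a hetero-Diels-Alder reaction of a diene with a heterodienophile.

One group separates the two drawings: the methyl member has a methyl group on C1, and the chloro member has a chlorine atom on that carbon. The left-hand side of each reaction holds two molecules. One is a five-membered carbon ring with a double bond between C1 and C2, another between C6 and C8, and a methylene carbon linking C6 back to C1. The other, identical in both members, is an aldehyde: C7 is double-bonded to O5 and carries an oxazole ring. The right-hand side holds one bicyclic molecule. Two bonds are new there: C6-C7 forms and C1-O5 forms. Three double bonds are gone: C2-C1 drops to a single bond, C6-C8 drops to a single bond and C7-O5 drops to a single bond. C8-C2 rises to a double bond. A new ring of six atoms closes through C1, O5, C7, C6, C8 and C2. On the left-hand side, the changed group sits on C1, an atom whose bonds change. On the right-hand side, it sits on C1 again, now bonded to O5, C2 and the methylene carbon.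

At neither level is a structure relaxed again: reactants and products stand as optimised at B3LYP-D3(BJ)/def2-SVP; the reaction energies compared are electronic ones, for the gas phase; lower means more negative or less positive, and a lower member is named only where the two differ by more than 1.0 kcal/mol; one definition serves both members: right-hand side less left-hand side, taken between the separate, relaxed molecules of the two sides.

Taken at B3LYP/def2-SVP, the reaction energy is -2.9 kcal/mol in the methyl member's case and -0.9 kcal/mol in the chloro member's: the methyl member is lower in reaction energy by 2.0 kcal/mol.

The methyl member has a reaction energy of -10.3 kcal/mol at B3LYP-D3(BJ)/def2-SVP, the chloro member one of -8.4 kcal/mol; the two differ by 1.9 kcal/mol, with the methyl member the lower.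

On paper, the chloro member's reaction forwards and the methyl member's backwards add up to an exchange, whose energy is the chloro member's reaction energy less the methyl member's.

As the level changes, the methyl member's reaction energy shifts by -7.4 kcal/mol, the chloro member's by -7.5 kcal/mol; the difference between the two changes by 0.1 kcal/mol, from +2.0 kcal/mol to +1.9 kcal/mol.

Within the class (1,499 counted pairs from 1,358 reactions), by size, reaction energies shift by 6.8 kcal/mol in the median and differences change by 0.4 kcal/mol; eight in ten differences change by no more than 1.3 kcal/mol; for the 1,148 pairs that can be ranked at B3LYP/def2-SVP, the ranking at B3LYP-D3(BJ)/def2-SVP is the same in 1,013, reversed in 6 and too close to call in 129; this pair is one of the pairs counted for the class.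

For one more pair from the class, estimate the difference at B3LYP-D3(BJ)/def2-SVP by the one at B3LYP/def2-SVP; eight times out of ten the two lie within 1.3 kcal/mol; the ranking is kept in 1,013 of 1,148 ranked pairs; a difference changes by 0.4 kcal/mol in the median, a reaction energy on its own shifts by 6.8 kcal/mol: at least twice as much; the counts compare one setting with the other and give no verdict on either level.

Carried over unchanged, this pair's difference would be off by 0.1 kcal/mol, within the 1.3 kcal/mol allowed; at B3LYP/def2-SVP as at B3LYP-D3(BJ)/def2-SVP, the lower reaction energy belongs to the methyl member.

How often such an estimate holds was counted on some computed cases of the class; for further cases it may hold less often.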